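Start with what you can read off the drawing: which groups sit on or next to the reacting atoms in `O=[N+]([O-])/[CH:3]=[CH:7]/[CH:5]=[CH2:9].C[N:1]=[O:8]>>C[N:1]1[C@H:3]([N+](=O)[O-])[CH:7]=[CH:5][CH2:9][O:8]1`? As drawn, from left to right, this step is a hetero-Diels-Alder reaction of a diene with a heterodienophile.

Take the diene, `[CH2:9]=[CH:5]/[CH:7]=[CH:3]/[N+](=O)[O-]`. It is a chain of four carbons, C3, C7, C5 and C9, with double bonds at C3-C7 and C5-C9 and a single bond C7-C5 between them. What does each end carry? C3 carries a nitro group and one hydrogen, and C9 is a methylene end with two hydrogens. The inner atoms C7 and C5 carry one hydrogen each. So the two ends of this diene differ: one bears a substituent and the other bears none.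

Now the heterodienophile, `C[N:1]=[O:8]`. Its reacting bond is N1-O8, a double bond between nitrogen and oxygen. N1 also bears a methyl group, and O8 is a terminal oxygen. Here too the two ends differ.

Which atoms meet? N1 meets C3, the carbon with the nitro group, and O8 meets C9, the methylene end. C3-N1 forms and C9-O8 forms. C3-C7 drops to a single bond, C5-C9 drops to a single bond, and N1-O8 drops to a single bond. C7-C5 rises to a double bond.

What do you get? In `C[N:1]1[O:8][CH2:9][CH:5]=[CH:7][C@H:3]1[N+](=O)[O-]` a six-membered ring is new: N1 now bears the methyl group, C3 and O8, O8 is bonded to N1 and C9, and C3, with its nitro group, is a stereocentre as drawn.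

Electronic energies in the gas phase, barriers from the separated molecules; both levels on geometries from B3LYP-D3(BJ)/def2-SVP. +9.9 kcal/mol: by so much this step's barrier moves from B3LYP-D3(BJ)/def2-SVP, 4.7 kcal/mol, to ωB97M-V/def2-TZVP, 14.6 kcal/mol. That move has a median of +5.2 kcal/mol in its class (638 steps computed alike) and runs from +1.3 kcal/mol to +9.4 kcal/mol in eight of ten: this step lies over the upper end of that span. The barrier at B3LYP-D3(BJ)/def2-SVP with the class's median added came within 4.2 kcal/mol of the barrier at ωB97M-V/def2-TZVP in eight of ten or more of these steps: allow for as much on a next step of the class. On this step itself 4.7 kcal/mol with the median added gives 9.9 kcal/mol, 4.7 kcal/mol from the 14.6 kcal/mol at ωB97M-V/def2-TZVP: outside that allowance.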